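The cyclopropyl member: `C1CC1[NH+:7](C1CC1)[BH3-:8].[CH2:1]=[O:9]>>C1CC1[N:7](C1CC1)[BH2:8].[CH3:1][OH:9]`

The (methoxycarbonyl)methyl member: `COC(=O)C[NH+:7](CC(=O)OC)[BH3-:8].[CH2:1]=[O:9]>>COC(=O)C[N:7](CC(=O)OC)[BH2:8].[CH3:1][OH:9]`

Taken from left to right as drawn, the one reaction is a transfer of two hydrogens from an amine borane to a carbonyl group and so is the other.

The cyclopropyl member and the (methoxycarbonyl)methyl member use the same carbonyl partner, with C1 doubly bonded to O9, and the same working atoms on the amine borane: N7 bonded to B8, with H7 on N7 and H8 among the three hydrogens on B8. The left-hand side of each reaction holds these two molecules, with a formal plus charge on N7 and a formal minus charge on B8. The right-hand side holds two uncharged molecules: methanol, and a compound in which N7 has lost its hydrogen and B8 keeps two hydrogens. Two bonds form, H7-O9 and H8-C1, and two break, H7-N7 and B8-H8. C1-O9 drops to a single bond.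

The one thing changed is the group on N7, and N7 carries two copies of it. In the cyclopropyl member it is a three-membered carbon ring, joined to N7 through one ring carbon. In the (methoxycarbonyl)methyl member it is a methylene carbon on N7 bearing the ester group, whose carbonyl carbon stands two bonds from N7. In both members the group sits directly on N7, an atom whose bonds change. On the left-hand side it is next to B8 and H7; on the right-hand side it is next to B8, in the molecule apart from C1 and O9.

Only the medium changes; the reaction energies stay electronic and at B3LYP-D3(BJ)/def2-SVP; two reaction energies within 1.0 kcal/mol of each other are too close to call; otherwise the more negative one is named as the lower; reactants and products keep their gas-phase structures, and the solvent model is applied to these in a single-point calculation; for both members the reaction energy is taken between the separate, relaxed molecules of the two sides, right-hand side less left-hand side.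

The reaction energies in the gas phase are -26.7 kcal/mol (the cyclopropyl member) and -24.0 kcal/mol (the (methoxycarbonyl)methyl member): the cyclopropyl member is lower in reaction energy by 2.7 kcal/mol.

The cyclopropyl member's reaction energy in a conductor-like polarizable continuum model of acetonitrile amounts to -18.5 kcal/mol, the (methoxycarbonyl)methyl member's to -20.3 kcal/mol; the (methoxycarbonyl)methyl member's reaction energy is the lower of the two, by 1.8 kcal/mol.

On paper, the (methoxycarbonyl)methyl member's reaction forwards and the cyclopropyl member's backwards add up to an exchange, whose energy is the (methoxycarbonyl)methyl member's reaction energy less the cyclopropyl member's.

The step from the gas phase to the conductor-like model of acetonitrile changes the reaction energy of the cyclopropyl member by +8.2 kcal/mol and that of the (methoxycarbonyl)methyl member by +3.7 kcal/mol; with its sign, the difference is +2.7 kcal/mol before and -1.8 kcal/mol after the change, 4.5 kcal/mol apart.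

From 249 reactions of this class 271 pairs were formed and counted: the median sizes are 10.4 kcal/mol for the shift of a reaction energy and 0.6 kcal/mol for the change of a difference; in eight pairs out of ten the change stays at 1.3 kcal/mol or less; for the 198 pairs that can be ranked in the gas phase, the ranking in the conductor-like model of acetonitrile is the same in 183, reversed in 1 and too close to call in 14; this pair was itself counted.

On a further pair from this class, estimate the difference in the conductor-like model of acetonitrile by the one in the gas phase; eight times out of ten the two lie within 1.3 kcal/mol; in 183 of the 198 ranked pairs the lower member stays the same; the 0.6 kcal/mol of a difference compares with 10.4 kcal/mol for a reaction energy on its own: at least double; the counts compare one setting with the other and give no verdict on the continuum model.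

In this pair the difference changes by 4.5 kcal/mol, outside the rule's 1.3 kcal/mol; in the gas phase the lower reaction energy belongs to the cyclopropyl member, in the conductor-like model of acetonitrile to the (methoxycarbonyl)methyl member.

How often such an estimate holds was counted on some computed cases of the class; for further cases it may hold less often.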